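What can be trusted before any number arrives? Only the drawing: `c12c(oc3[c:8]c(c4c(c32)cccc4OC)OC[CH:3]=[CH2:1])c2c(cccc2cc1)O>>c1c(c2c3[c:8]([CH2:1][CH:3]CO3)c3oc4c(c3c2cc1)ccc1c4c(O)ccc1)OC`. C8 is a ring carbon with no hydrogen, and it carries the unpaired electron. One neighbour of C8 bears the ether oxygen of the allyl group, and the other neighbour is bonded to a ring oxygen. C1 is the terminal methylene of that allyl group, and C3 is its inner carbon, bearing the methylene on the ether oxygen. Which bonds must change? C1-C8 forms, and C1-C3 falls to a single bond. In the product the unpaired electron stands on C3. As drawn, the step is a closure of a six-membered ring by an aryl radical at an allyl group.

What could be expected from these structures alone? The forecaster reasoned that an aryl radical was poorly stabilised, with its spin confined to an in-plane orbital. It reasoned that trading this radical and a pi bond for a strong sigma bond should release much energy, so the transition state should be early, with a long forming bond. The forecaster thought the tether should add a cost. It assumed that lost rotational freedom in the chain would add an entropic penalty to the free-energy barrier.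

So what has to be known? How far apart are C1 and C8 at the saddle? The optimised structure shows a C1-C8 distance of 2.31 Å at the transition state, against C1-C8 measuring 1.51 Å at the end of the path. The blind forecast of 2.27 Å for C1-C8 at the saddle is 0.04 Å shorter than the calculated value.

And the alkene bond? The computation yields C1-C3 measuring 1.32 Å in the path's first minimum, C1-C3 measuring 1.35 Å at the saddle and C1-C3 measuring 1.48 Å at the path's product end.

How high is the barrier? For the energies, barriers start from the reactant-side minimum, as gas-phase free energy (1 atm, 298 K, low modes after Grimme). The origin of structures and energies is the neural network potential OrbMol v2. The step has to clear a 7.1 kcal/mol barrier. The blind guess of 8.0 kcal/mol for the barrier lies 0.9 kcal/mol over the calculated value. The barrier belongs to one initial conformer.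

Where does the step finish? The product side comes with a reaction energy that comes to -38.2 kcal/mol from start to end of the path. The potential approximates ωB97M-V/def2-TZVPD.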